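`CO[C:3]([C:5](=[OH+])[C:9](Cl)=[CH2:2])=[CH2:1]`

What has to be known before any barrier is quoted? Start with the drawing. C3 carries a methoxy group and the methylene end C1. C9 carries a chlorine and the methylene end C2. C5 stands between C3 and C9 and carries the protonated oxygen, where the positive charge is drawn. The reaction as drawn is `CO[C:3]([C:5](=[OH+])[C:9](Cl)=[CH2:2])=[CH2:1]>>CO[C:3]1=[C:5](O)[C+:9](Cl)[CH2:2][CH2:1]1`. As drawn, from left to right, this step is a Nazarov cyclisation. The new bond C2-C1 forms. C2-C9 drops to a single bond, C3-C1 drops to a single bond, C3-C5 rises to a double bond, and the bond from C5 to its oxygen drops to a single bond. The product holds a five-membered ring, and its positive charge is drawn on the carbon that keeps the chlorine.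

How high is the saddle point on the way there, and is that height a single number? What follows is electronic energy at ωB97M-V/def2-TZVP on geometries from B3LYP-D3(BJ)/def2-SVP in the gas phase wherever nothing else is named, with each barrier counted from the reactant at its lowest located minimum. The climb comes out as a barrier of 14.9 kcal/mol in electronic energy above the reactant at its lowest located minimum at ωB97M-V/def2-TZVP//B3LYP-D3(BJ)/def2-SVP in the gas phase. That figure holds electronic energy alone. What happens once the nuclei are allowed their vibrations? Zero-point motion enters next, and the calculation has a barrier of 14.5 kcal/mol in electronic energy with zero-point energy above the reactant at its lowest located minimum at ωB97M-V/def2-TZVP//B3LYP-D3(BJ)/def2-SVP in the gas phase. The enthalpy of activation is the heat content of the saddle point minus that of the starting minimum, with vibrational and thermal energy counted alongside the electronic energy. For that quantity the climb stands at a barrier of 14.1 kcal/mol in enthalpy above the reactant at its lowest located minimum at ωB97M-V/def2-TZVP//B3LYP-D3(BJ)/def2-SVP in the gas phase.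

Does free energy tell a different tale? The harmonic treatment yields a barrier of 15.5 kcal/mol in free energy (harmonic, 1 atm) above the reactant at its lowest located minimum at ωB97M-V/def2-TZVP//B3LYP-D3(BJ)/def2-SVP in the gas phase. At the geometry level, going from electronic energy to free energy (harmonic, 1 atm) at B3LYP-D3(BJ)/def2-SVP in the gas phase moves the barrier, counted from the reactant at its lowest located minimum, by 0.6 kcal/mol, which counts as about the same. What of the low vibrational modes? Their treatment yields a barrier of 14.9 kcal/mol in free energy (low modes after Grimme, 1 atm) above the reactant at its lowest located minimum at ωB97M-V/def2-TZVP//B3LYP-D3(BJ)/def2-SVP in the gas phase. And the standard state? On the new footing the harmonic treatment has a barrier of 15.5 kcal/mol in free energy (harmonic, 1 M) above the reactant at its lowest located minimum at ωB97M-V/def2-TZVP//B3LYP-D3(BJ)/def2-SVP in the gas phase. The low-mode treatment then has a barrier of 14.9 kcal/mol in free energy (low modes after Grimme, 1 M) above the reactant at its lowest located minimum at ωB97M-V/def2-TZVP//B3LYP-D3(BJ)/def2-SVP in the gas phase.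

From where is all this counted? The path itself begins at a minimum of its own, and from that minimum the calculation gives a barrier of 8.5 kcal/mol in electronic energy above the minimum at the reactant end of the path at ωB97M-V/def2-TZVP//B3LYP-D3(BJ)/def2-SVP in the gas phase.

Where does the step lead? The path has a reaction energy in electronic energy between the minima at the two ends of the path at ωB97M-V/def2-TZVP//B3LYP-D3(BJ)/def2-SVP in the gas phase that comes to -40.3 kcal/mol. The step shows a reaction energy in electronic energy between the minima at the two ends of the path at B3LYP-D3(BJ)/def2-SVP in the gas phase that comes to -38.0 kcal/mol.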